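The bonds that form and break define this step, in which a manganese hydride pincer complex meets a chloroquinoline aldehyde carrying a benzoxazole group: `Clc1nc2c(-c3nc4ccccc4o3)cccc2cc1[CH:8]=[O:2].[MnH:3]<-1<-2(<-[NH:7](CC[P:5]1(C(C)C)C(C)C)CC[P:4]2(C(C)C)C(C)C)(<-[C-]#[O+])<-[C-]#[O+]>>[Mn+:3]<-1<-2(<-[C-]#[O+])(<-[P:4](CC[NH:7]2CC[P:5]1(C(C)C)C(C)C)(C(C)C)C(C)C)<-[C-]#[O+].Clc1nc2c(-c3nc4ccccc4o3)cccc2cc1[CH2:8][O-:2]`. By the drawing, C8-H3 forms, and Mn3-H3 breaks. What happens here is a hydride transfer from manganese to a carbonyl carbon, which gives an ion pair. Arrows in the drawing mark ligands that give both electrons of the bond. The source of both energies and geometries is the neural network potential OrbMol v2.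

What sits on the metal before the step? At the start Mn3 bears two carbon monoxide ligands and an amine pincer with two diisopropylphosphino arms. The pincer's phosphorus atoms P4 and P5 each reach N7 through an ethane bridge, and each bridge completes a five-membered ring with Mn3. H3 is the hydride on the metal, and H7 is the hydrogen on the amine nitrogen. In the partner, C8 is the aldehyde carbon, bonded to O2. It sits on the quinoline beside the ring carbon that bears chlorine, and the benzoxazole group lies on the other six-membered ring. How do the partners stand to each other? At the start the two molecules make up one complex. This is a single step of the cycle, from a complex taken as formed.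

After the step, the drawing gives a cationic manganese centre and an alkoxide at O2. It still leaves some matters open. Does H3 part from the metal entirely? Though it is not drawn, at the end H3 is still held by Mn3 as well. What becomes of H7? H7 stays on N7, and at the end it holds O2 in an ion pair, and its own move was not followed. Which electronic state was taken? The complex was computed as a singlet throughout.

How far has the hydride travelled at the top of the path? Mn3-H3 is 1.71 Å in the transition structure, and C8-H3 is 1.72 Å at the saddle point. The angle Mn3-H3-C8 is 147° in the transition state. What is the state of the aldehyde and the amine hydrogen there? At the saddle point O2-C8 is 1.24 Å, and N7-H7 is 1.02 Å in the transition structure. O2···H7 is 1.94 Å in the transition state. Does the pincer stay attached? Mn3-N7 is 2.14 Å at the saddle point, and Mn3-P4 is 2.28 Å in the transition structure. Mn3-P5 is 2.28 Å at the saddle point. Bond lengths at the start and the end are left out, as too few were checked.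

OrbMol v2 approximates ωB97M-V/def2-TZVPD; a small network trained at this level on like steps corrected its electronic energies. Zero-point energy is not part of the electronic energies, while a hydrogen moves in this step. Counting starts at the starting minimum, in gas-phase electronic energy. The hydride transfer takes a climb of 2.2 kcal/mol to the saddle point. Just one starting arrangement and conformer of the partners was followed. The second minimum sits 5.1 kcal/mol below the first. The profile also holds a return barrier of 7.3 kcal/mol. One barrier of the step, forward or back, is near the method's error.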